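I start with what the forecaster could see. It had the two structures, `Nc1c[cH:4][nH:3]c1O` and `NC1=C(O)[NH2+][C-]=C1`, the list of bonds that change, the level and the medium. It had no energy, no length and no geometry from any calculation.

I read the structures myself. The reactant is a five-membered ring with one nitrogen, N3. C4 sits next to N3 in the ring and carries H4. An amino group and a hydroxyl group sit on the two ring carbons on the other side of N3. In the product N3 holds two hydrogens and a formal positive charge. C4 holds no hydrogen and a formal negative charge. The labelled reaction is `Nc1c[cH:4][nH:3]c1O>>NC1=C(O)[NH2+:3][C-:4]=C1`. C4-H4 breaks. N3-H4 forms. Nothing enters and nothing leaves. H4, C4 and N3 make a ring of three atoms at the transition state.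

Now the forecast. The forecaster reasoned that H4 would have to bridge C4 and N3 in a three-center arrangement. It expected both changing bonds to lie away from their ideal directions there, and it expected that to be costly. The forecaster argued that the product would carry separated charges and would give up the stabilization of the ring. It thought that the amino and hydroxyl groups might soften the positive charge on N3, but it thought that they would do little for the negative carbon. The forecaster concluded that the step should be strongly uphill. From that it inferred that the transition state should be late and should sit a little above the product. It expected the bond from carbon to hydrogen to be largely broken and the bond from nitrogen to hydrogen to be largely made. It guessed a very high barrier.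

Next I go to the calculation. Geometry comes before energy. The saddle point shows lengths of 1.16 Å for N3-H4 and 1.44 Å for C4-H4 at the transition state. For reference, the calculation gives C4-H4 measuring 1.09 Å at the reactant end of the path. It also gives N3-H4 measuring 1.03 Å at the product end of the path. The saddle point has a single imaginary frequency of 1316i cm-1. I check what moves in that mode: of the stretching of the two forming and breaking bonds in the imaginary mode, C4-H4 makes up 63%.

How far have the bonds changed? A definition is needed here: by bond order is meant the Wiberg bond order in the IAO basis, by charge the IAO charge, at B3LYP-D3(BJ)/def2-SVP. The calculation gives N3-H4 with a bond order of 0.54 at the transition state and C4-H4 with a bond order of 0.33. The ring bond between the two atoms comes out as N3-C4 with a bond order of 0.85. On average, the two forming and breaking bonds have made 64% of their change in bond order on average. As for the two against each other, C4-H4 and N3-H4 are about equally far along at the transition state. As for the course, the path runs in one stage.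

What about the charges? At the start the calculation gives a charge of -0.12 e on C4 at the reactant end of the path and a charge of 0.14 e on H4. At the saddle point it gives a charge of -0.34 e on C4 at the transition state and a charge of 0.28 e on H4.

Now I need energies, and a convention for them: the level is M06-2X/def2-TZVP//B3LYP-D3(BJ)/def2-SVP in the gas phase and the energies are given in electronic energy, unless something else is named; a barrier is counted from the minimum at the reactant end of the path. The calculation gives a barrier of 89.5 kcal/mol in electronic energy above the minimum at the reactant end of the path at M06-2X/def2-TZVP//B3LYP-D3(BJ)/def2-SVP in the gas phase. For the whole step it gives a reaction energy of 77.6 kcal/mol in electronic energy between the minima at the two ends of the path at M06-2X/def2-TZVP//B3LYP-D3(BJ)/def2-SVP in the gas phase.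

I go through the guesses one by one. On the position of the saddle point: the blind forecast that the transition state would be late holds: the saddle point is late. On the bond that forms: the blind forecast of 1.28 Å for N3-H4 at the transition state came out 0.12 Å too long, which counts as a hit. On the bond that breaks: the forecast of 1.42 Å for C4-H4 came out 0.02 Å too short, which counts as a hit. On the height: the blind forecast of 75.0 kcal/mol for the barrier in electronic energy above the minimum at the reactant end of the path at M06-2X/def2-TZVP//B3LYP-D3(BJ)/def2-SVP in the gas phase came out 14.5 kcal/mol too low.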